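`FC(F)(F)c1cccc(S[C:5]([O:2][CH2:4][CH:6]=[CH2:8])=[S:7])c1`

An unlabelled sulfur atom, itself bonded to a benzene ring with a trifluoromethyl group meta to that sulfur, sits on C5, the carbon that also bears O2 and S7, in the reaction `FC(F)(F)c1cccc(S[C:5]([O:2][CH2:4][CH:6]=[CH2:8])=[S:7])c1>>FC(F)(F)c1cccc(S[C:5](=[O:2])[S:7][CH2:8][CH:6]=[CH2:4])c1`. The step drawn here, read from left to right, is a [3,3] rearrangement of an O-allylic thiono compound to the S-allylic thiolo compound, drawn as one step. In the reactant, C5 is joined to S7 by a double bond and to O2 by a single bond, and O2 carries an allyl group through its methylene carbon C4. C4 is bonded to the methine carbon C6, and C6 is joined by a double bond to the methylene end C8. S7 and C8 share no bond in the reactant. S7-C8 forms and O2-C4 breaks. C5-O2 rises to a double bond, while S7-C5 drops to a single bond. Within the allyl group, C6-C8 drops to a single bond and C4-C6 rises to a double bond. In the product, the allyl group is bonded to S7 through C8, and C4 is the methylene end. C5 there carries O2 by its double bond and two sulfur atoms, S7 and the unlabelled one, by single bonds. Neither molecule carries a formal charge. At the saddle point, the six reacting atoms C5, O2, C4, C6, C8 and S7 form a ring in a boat shape, with the unlabelled sulfur outside it on C5. No structure was relaxed in a solvent model: each such model acts on the gas-phase geometries as they are; the zero of every barrier is the reactant at its lowest located minimum; the barriers told here are electronic energies, all at B3LYP-D3(BJ)/def2-SVP. The barrier of this step is 23.5 kcal/mol in the gas phase, 21.7 kcal/mol in a conductor-like polarizable continuum model of acetonitrile, a shift of -1.8 kcal/mol with the change of medium. Taking the 367 counted steps of the class together, this change of medium moves the barrier by -1.6 kcal/mol in the median; -2.5 kcal/mol to -0.5 kcal/mol covers eight of ten steps; this step belongs to those counted and lies within that span. If a further step of this class is in question, its barrier in the gas phase less 1.6 kcal/mol stands for the one in the conductor-like model of acetonitrile, plus or minus 1.1 kcal/mol (so far does the span reach from its median); no error of a continuum model is in that margin, only the spread of the shift; with 1.1 kcal/mol of margin on 1.6 kcal/mol, eight cases of ten share the sign of the shift, while its size runs from -2.5 kcal/mol to -0.5 kcal/mol. With this step's own numbers the rule reads 23.5 kcal/mol less 1.6 kcal/mol, or 21.9 kcal/mol, and the calculation in the conductor-like model of acetonitrile has 21.7 kcal/mol, so that 0.2 kcal/mol lies between the two, inside the margin; without the 1.6 kcal/mol of the rule the gap is 1.8 kcal/mol.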